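In `C/[CH:2]=[CH:8]/[CH:9]=[CH:3]\[C:6](C=O)=[C:4]=O>>C[C@@H:2]1[CH:8]=[CH:9][CH:3]=[C:6](C=O)[C:4]1=O`, the new bond is C4-C2, and C4-C6, C3-C9 and C8-C2 each drop to a single bond. The step drawn here, read from left to right, is a six-electron ring closure of a dienylketene to a cyclohexa-2,4-dienone. Reactant and product are isomers. The reactant is an open chain of carbon atoms, with the ketene carbon C4 at one end of the conjugated run and C2 at the other. The product is a cyclic ketone, and its carbonyl carbon is C4. That product contains one six-membered ring, made up of carbon atoms alone. C6-C3 and C9-C8, single bonds in the reactant, each rise to a double bond, and these two double bonds form a conjugated diene in the ring, ending at C6. The methyl group sits on C2, an alkene carbon in the reactant and a stereocentre in the product, drawn with one defined configuration. C6 carries the formyl group, which in the product stands next to the ring ketone. In the reactant, C3-C9 is drawn cis, with C8 and C6 on the same side, and C2-C8 is drawn trans, with the methyl group and C9 on opposite sides. Throughout this class one molecule becomes another; a single level serves throughout, B3LYP-D3(BJ)/def2-SVP in the gas phase, for geometries and harmonic frequencies too; both reaction energies are taken between the reactant and the product, each at its lowest located minimum, the reactant side's energy being taken off the product side's. A correction of +1.9 kcal/mol leads from this step's reaction energy of -21.3 kcal/mol in electronic energy to -19.4 kcal/mol with zero-point energy. Zero-point energy is what vibrations hold even at absolute zero; as many molecules leave as entered, and what changes is how stiff the vibrations are. For the 14,077 computed steps of whatever class in which one molecule becomes another, the largest with 26 non-hydrogen atoms, the middle one of the corrections is 0.0 kcal/mol; four in five stay between -0.9 kcal/mol and +1.8 kcal/mol; for any such step of a class not counted here the electronic reaction energy stands as the estimate; margin 1.8 kcal/mol. In this class by itself 127 steps are counted: a median correction of +1.8 kcal/mol, with four in five from +1.6 kcal/mol to +2.3 kcal/mol; this step's own correction lies inside that range. Knowing the class sharpens the estimate: add 1.8 kcal/mol to the electronic reaction energy of a further step to reach the one with zero-point energy, margin 0.5 kcal/mol, that range's farthest reach from its median; it is the correction's spread that the margin measures: how accurate the reaction energy is at this level is another matter. This step by the coarser rule: -21.3 kcal/mol unchanged, against -19.4 kcal/mol from the calculation, a gap of 1.9 kcal/mol, outside that rule's margin of 1.8 kcal/mol. By the class's median, -21.3 kcal/mol plus 1.8 kcal/mol, the estimate for this step is -19.5 kcal/mol: a gap of 0.1 kcal/mol to the computed -19.4 kcal/mol, inside the class's margin of 0.5 kcal/mol; of the two the class's rule lands nearer.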